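`C[C:6]1=[CH:9][S:2][C@@H:5]1Cl`

I read the ring atom by atom. C5 carries the chlorine and one hydrogen. C6, its neighbour, carries the methyl group. C9 carries one hydrogen and is joined to C6 by the drawn double bond. S2 closes the ring, bonded to both C5 and C9. That makes four ring atoms and four ring bonds.

Now the whole change as drawn: `C[C:6]1=[CH:9][S:2][C@@H:5]1Cl>>C/[C:6]([CH:9]=[S:2])=[CH:5]\Cl`.

I go through the right-hand side. The ring is gone. S2-C5 breaks, and that is the one bond lost. The other three links stay, each with a new drawn order. S2-C9 rises to a double bond. C6-C5 rises to a double bond. C9-C6 drops to a single bond. C5 still holds its chlorine and C6 still holds its methyl group, and S2 now stands at the open end of the chain.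

As drawn, from left to right, this step is a four-electron ring opening of a 2H-thiete.

Two questions remain open. How high is the saddle point on this path? How much does that number depend on the level of theory? I fix the structures now: the saddle point and the minima on both sides were optimised at B3LYP-D3(BJ)/def2-SVP, and every other level is a single point on those structures. Unless something else is named, barriers are counted from the reactant at its lowest located minimum and given in electronic energy, in the gas phase, at B3LYP-D3(BJ)/def2-SVP.

I commit to a row of levels, one functional after another and one basis set after another. The row opens with an 18.2 kcal/mol barrier in electronic energy above the reactant at its lowest located minimum at B3LYP-D3(BJ)/def2-SVP in the gas phase. Then I write down an 18.5 kcal/mol barrier in electronic energy above the reactant at its lowest located minimum at B3LYP-D3(BJ)/6-31G(d)//B3LYP-D3(BJ)/def2-SVP in the gas phase. Next comes a 21.6 kcal/mol barrier in electronic energy above the reactant at its lowest located minimum at PBE0-D3(BJ)/def2-SVP//B3LYP-D3(BJ)/def2-SVP in the gas phase. The calculation then returns a 23.9 kcal/mol barrier in electronic energy above the reactant at its lowest located minimum at M06-2X/6-31G(d)//B3LYP-D3(BJ)/def2-SVP in the gas phase. Beside it stands a 24.0 kcal/mol barrier in electronic energy above the reactant at its lowest located minimum at M06-2X/6-311+G(d,p)//B3LYP-D3(BJ)/def2-SVP in the gas phase. The row closes with a 25.1 kcal/mol barrier in electronic energy above the reactant at its lowest located minimum at ωB97M-V/def2-TZVP//B3LYP-D3(BJ)/def2-SVP in the gas phase.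

Now the other end of the path. Where does the open chain lie against the ring? I keep the same row. It opens with a -11.6 kcal/mol reaction energy in electronic energy between the reactant and the product, each at its lowest located minimum at B3LYP-D3(BJ)/def2-SVP in the gas phase. Then I note a -10.9 kcal/mol reaction energy in electronic energy between the reactant and the product, each at its lowest located minimum at B3LYP-D3(BJ)/6-31G(d)//B3LYP-D3(BJ)/def2-SVP in the gas phase. Next stands a -7.1 kcal/mol reaction energy in electronic energy between the reactant and the product, each at its lowest located minimum at PBE0-D3(BJ)/def2-SVP//B3LYP-D3(BJ)/def2-SVP in the gas phase. After that I have a -7.7 kcal/mol reaction energy in electronic energy between the reactant and the product, each at its lowest located minimum at M06-2X/6-31G(d)//B3LYP-D3(BJ)/def2-SVP in the gas phase. Beside it comes a -7.1 kcal/mol reaction energy in electronic energy between the reactant and the product, each at its lowest located minimum at M06-2X/6-311+G(d,p)//B3LYP-D3(BJ)/def2-SVP in the gas phase. The end of the row is a -5.0 kcal/mol reaction energy in electronic energy between the reactant and the product, each at its lowest located minimum at ωB97M-V/def2-TZVP//B3LYP-D3(BJ)/def2-SVP in the gas phase.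

Back to the barriers. How far does each one stand from the value at the geometry's own level? I walk down the row once more, one entry at a time. With B3LYP-D3(BJ)/def2-SVP as the reference, B3LYP-D3(BJ)/6-31G(d)//B3LYP-D3(BJ)/def2-SVP moves the barrier, counted from the reactant at its lowest located minimum, by no more than 0.3 kcal/mol, in electronic energy in the gas phase: the two values count as about the same. Next in line, with B3LYP-D3(BJ)/def2-SVP as the reference, PBE0-D3(BJ)/def2-SVP//B3LYP-D3(BJ)/def2-SVP gives a barrier, counted from the reactant at its lowest located minimum, that is 3.4 kcal/mol higher, in electronic energy in the gas phase. I move on, and with B3LYP-D3(BJ)/def2-SVP as the reference, M06-2X/6-31G(d)//B3LYP-D3(BJ)/def2-SVP gives a barrier, counted from the reactant at its lowest located minimum, that is 5.7 kcal/mol higher, in electronic energy in the gas phase. Then, with B3LYP-D3(BJ)/def2-SVP as the reference, M06-2X/6-311+G(d,p)//B3LYP-D3(BJ)/def2-SVP gives a barrier, counted from the reactant at its lowest located minimum, that is 5.8 kcal/mol higher, in electronic energy in the gas phase. At the end of my row, with B3LYP-D3(BJ)/def2-SVP as the reference, ωB97M-V/def2-TZVP//B3LYP-D3(BJ)/def2-SVP gives a barrier, counted from the reactant at its lowest located minimum, that is 6.9 kcal/mol higher, in electronic energy in the gas phase.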